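Study note on one step, as drawn: `C(#CCO)CCCCCC#CC#CCCCC/C=C\[C:2]#[CH:4].c1c(ccc([N:9]=[N+:6]=[N-:7])c1)OC>>C(CC#CCO)CCCC#CC#CCCCC/C=C\[c:2]1[n:7][n:6][n:9](-c2ccc(OC)cc2)[cH:4]1`.

The forecaster judged the long chain to be a remote spectator, and it thought that only the cis alkenyl group on C2 mattered on the alkyne. The reaction is a cycloaddition of an azide to a terminal alkyne that gives the 1,4-triazole. The forecaster had the drawings, the bonds that change, the method and what was asked, and no number.

For my own orientation, here are the atoms. C4 is the terminal alkyne carbon with its hydrogen, and C2 carries the cis alkenyl chain. N9 is the azide nitrogen on the anisyl ring, N6 is the central one and N7 is the terminal one. The bonds that form are C4-N9 and C2-N7.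

Height of the barrier comes next. The forecaster reasoned that both partners would have to bend strongly before the new bonds gained much strength. It expected the azide to lose its linearity and the alkyne to bend at both carbons. It argued that this distortion cost would be the main part of the barrier. It thought the alkenyl conjugation and the aryl group would lower that cost slightly. It also reasoned that counting electronic energy would give a lower number than a free energy would.

Then the two forming bonds. The forecaster reasoned that C4 carried only hydrogen, so that it could approach N9 closely. It thought N9 had the larger orbital coefficient in the relevant azide orbital. It expected C2-N7 to be the longer bond because C2 bore the alkenyl group. It also reasoned that N7 would lie at the end of the bending azide.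

Now the calculation. A neural network potential named OrbMol v2 provided geometries and energies. The potential was fitted to ωB97M-V/def2-TZVPD. Geometries and energies both carry a correction from a small network taught on like steps at the potential's target DFT level. Counting starts at the separate molecules, with gas-phase electronic energy. For this pair of molecules the computation finds a barrier of 15.5 kcal/mol. The blind guess of 17.0 kcal/mol for the barrier came out 1.5 kcal/mol too high. Next comes an energy of reaction of -79.2 kcal/mol between the separate, relaxed molecules of the two sides. A single starting conformer lies behind the barrier.

On to the geometry of the saddle point. Bond orders (Wiberg) and charges are those of GFN2-xTB. The two forming bonds carry a bond order of 0.26 for C4-N9 in the transition structure and a bond order of 0.25 for C2-N7. The bonds of the alkyne and the azide stand at a bond order of 2.52 for C4-C2, a bond order of 1.45 for N9-N6 and a bond order of 2.06 for N6-N7. As a yardstick, the two new bonds of the triazole come out with C4-N9 at 1.35 Å in the path's last minimum and a C2-N7 distance of 1.36 Å at the path's end.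

Now the distances of the two forming bonds. The optimised structure shows a C4-N9 length of 2.10 Å in the transition structure. The guess of 2.10 Å for C4-N9 was right to the printed digit. C2-N7 in the transition structure, 2.18 Å, is longer than C4-N9, 2.10 Å. The blind guess of 2.22 Å for C2-N7 in the transition structure turned out 0.04 Å too long.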